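Study note on one forecast. What the forecaster could see: the structures, the bonds that change, the level, the medium and what was asked. What it could not see: any number from the calculation.

The step as drawn is `c1ccc([C:5]#[N+:9][CH2-:6])cc1.Fc1ccccc1[C:3]#[CH:2]>>Fc1ccccc1[C:3]1=[CH:2][CH2:6][N:9]=[C:5]1c1ccccc1`. As drawn, from left to right, this step is a 1,3-dipolar cycloaddition of a nitrile ylide to an alkyne. Partner A is `[CH2-:6][N+:9]#[C:5]c1ccccc1`, which bears C5, C6 and N9, and partner B is `[CH:2]#[C:3]c1ccccc1F`, which bears C2 and C3.

Reading the structures: in partner A the atoms run from the methylene carbon C6 through N9 to C5, and C5 carries the phenyl group. In partner B, C2 is the terminal alkyne carbon and C3 carries the fluorinated aryl ring. Two bonds form, C5-C3 and C6-C2. C3-C2 is drawn triple in partner B and double in the product, and C5-N9 is drawn triple in partner A and double in the product. The product is a five-membered ring holding one nitrogen.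

Now the forecast. The forecaster pictured a reactive, high-lying dipole with its negative charge mainly on C6. It reasoned that the end at C5 was the more electrophilic terminus, which is probably mistaken, since in a nitrile ylide of this kind that carbon is usually the nucleophilic end. The forecaster judged the alkyne to be only mildly activated. It expected the terminal carbon C2 to be the more electron-poor end of the triple bond. The forecaster reasoned that C6 and C2 should make the dominant contact, so that C6-C2 would be the shorter bond at the transition state. It expected C5-C3 to be much longer, since that bond would join two carbons each carrying an aryl group. The forecaster argued that the reactivity of the dipole and the aryl conjugation of the alkyne should govern the barrier, and it guessed a value for the height. The forecaster concluded that both forming bonds would still be long at the transition state and that the transition state would lie early on the path.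

Now the calculation. It locates a saddle point with a single imaginary frequency of 354i cm-1, and the path runs in one stage. Taking the forming bonds one at a time, the optimised structure has C5-C3 measuring 2.53 Å at the transition state. The forecast of 2.75 Å for C5-C3 was 0.22 Å too long. The other forming bond stands as C6-C2 measuring 2.42 Å. The forecast of 2.20 Å for C6-C2 was 0.22 Å too short. At the far end of the path the ring has C5-C3 measuring 1.50 Å at the product end of the path and C6-C2 measuring 1.50 Å.

On to the energies. The level is ωB97M-V/def2-TZVP//B3LYP-D3(BJ)/def2-SVP in the gas phase and the energies are given in electronic energy, unless something else is named; a barrier is counted from the separated molecules. With the saddle point and the minima on both sides kept as optimised at B3LYP-D3(BJ)/def2-SVP, the barrier in electronic energy above the separated molecules in the gas phase comes to 12.9 kcal/mol at B3LYP/6-31G(d), 4.9 kcal/mol at ωB97X-D/def2-SVP and 6.2 kcal/mol at ωB97M-V/def2-TZVP. The blind forecast of 9.0 kcal/mol for the barrier in electronic energy above the separated molecules at ωB97M-V/def2-TZVP//B3LYP-D3(BJ)/def2-SVP in the gas phase was 2.8 kcal/mol too high. For the step from start to finish there is a reaction energy of -95.8 kcal/mol in electronic energy between the separate, relaxed molecules of the two sides at ωB97M-V/def2-TZVP//B3LYP-D3(BJ)/def2-SVP in the gas phase.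

What does reshaping the partners cost at the saddle point? Here the electronic distortion energy of partner B at B3LYP-D3(BJ)/def2-SVP in the gas phase, 5.2 kcal/mol, is smaller than that of partner A, 12.8 kcal/mol. Against that cost stands an electronic interaction energy of -16.4 kcal/mol between the two distorted partners at the transition state at B3LYP-D3(BJ)/def2-SVP in the gas phase. On the frontier orbitals, the gap from the HOMO of partner A to the LUMO of partner B at B3LYP-D3(BJ)/def2-SVP, 4.1 eV, is smaller than the gap from the HOMO of partner B to the LUMO of partner A at B3LYP-D3(BJ)/def2-SVP, 5.1 eV.

Next, charge and bonding, with one convention to note: by bond order is meant the Wiberg bond order in the IAO basis, by charge the IAO charge, at B3LYP-D3(BJ)/def2-SVP. Partner A has given up 0.16 e of charge at the transition state, and partner B has taken up 0.16 e of charge at the transition state.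

How far have the bonds come? The saddle point has C5-C3 with a bond order of 0.14 at the transition state and C6-C2 with a bond order of 0.24. Of the bonds already present in the partners, the structure has C3-C2 with a bond order of 2.59 and C6-N9 with a bond order of 1.39. C5-C3 has made 13% of its change in bond order, and C6-C2 has made 23% of its change in bond order. On average the two forming bonds stand at 18% of their change in bond order. The blind forecast that the transition state would be early holds: the saddle point is early.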